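Let us begin at the reactant end of the path, where every bond you see is still the bond drawn on the left of this reaction: `[cH:4]1[cH:6][n:5][n:8][cH:1][n:3]1.CC/[CH:7]=[CH:2]/C=O>>CC[C@H:7]1[C@H:1]2[N:8]=[N:5][C@H:6]([CH:4]=[N:3]2)[C@@H:2]1C=O`. The ring on the left has six members, and three of them are nitrogen atoms. Walk round it with me: C4, C6, N5, N8, C1, N3, and back to C4. You will notice that C1 sits between N8 and N3, while C6 sits between C4 and N5, so C1 and C6 stand opposite each other across the ring. Now look at the open chain. C2 and C7 are joined by a double bond, C7 carries an ethyl group, and C2 carries the aldehyde group.

The step drawn here, read from left to right, is a Diels-Alder reaction of an azine with an alkene.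

What has to change? Two bonds form: C6-C2 and C1-C7. C2-C7 drops to a single bond. N5-N8 rises to a double bond, and so does C4-N3. You can trace the rest on the right-hand structure, where C6-N5, N8-C1, C4-C6 and C1-N3 are all drawn as single bonds. There, C1 is bonded to N8, N3, C7 and a hydrogen, and C6 is bonded to N5, C4, C2 and a hydrogen. Both partners end up in one molecule, and no atom is lost.

A word on the numbers before we walk the path: unless something else is named, an energy here is an electronic energy at B3LYP-D3(BJ)/def2-SVP in the gas phase, and a barrier is counted from the complex of the two partners. By bond order is meant the Wiberg bond order in the IAO basis.

Keep your eye on C6 and C2, and on C1 and C7. 4% into the stretch of the path in which the bonds change, the electronic energy at B3LYP-D3(BJ)/def2-SVP in the gas phase stands at 12.0 kcal/mol above the complex of the two partners; C6-C2 is 2.64 Å long (bond order 0.05), C1-C7 is 2.56 Å long (0.07).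

How high does the path go? The calculation finds a barrier of 25.1 kcal/mol in electronic energy above the complex of the two partners at B3LYP-D3(BJ)/def2-SVP in the gas phase. Beside it stands a barrier of 26.4 kcal/mol in electronic energy above the complex of the two partners at ωB97M-V/def2-TZVP//B3LYP-D3(BJ)/def2-SVP in the gas phase.

Where does the transition state lie? The transition state is reached at 55% of the stretch of the path in which the bonds change.

And how far have the two new bonds come at the transition state? The two forming bonds have made 44% of their change in bond order at the transition state, on average: by that measure (under 40% early, over 60% late) it is central; where it lies on the way, in per cent of the stretch, is another measure. The path runs in one stage.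

Now turn back to C6-C2 and C1-C7 and look at them once again. 98% into the stretch of the path in which the bonds change, the electronic energy at B3LYP-D3(BJ)/def2-SVP in the gas phase stands at 3.5 kcal/mol above the complex of the two partners; C6-C2 is 1.70 Å long (bond order 0.85), C1-C7 is 1.63 Å long (0.89). The point at 98% of that stretch is not the path's end: its energy stands 5.9 kcal/mol above the minimum at the product end of the path. The computed step as a whole has a reaction energy in electronic energy between the minima at the two ends of the path at B3LYP-D3(BJ)/def2-SVP in the gas phase that comes to -2.4 kcal/mol. For steps of this kind the more reliable ωB97M-V/def2-TZVP puts the reaction energy about 6 kcal/mol lower than B3LYP-D3(BJ)/def2-SVP does, which would make it about -8 kcal/mol for this step.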